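`C[C:2](C)=[N+:9]=[N-:1].C[C:3]([N+](=O)[O-])=[CH2:4]`

The ring in which the bonds change has five atoms, C2, N9, N1, C4 and C3, and it is assembled from two molecules: `C[C:2](C)=[N+:9]=[N-:1].C[C:3]([N+](=O)[O-])=[CH2:4]>>C[C:2]1(C)[N:9]=[N:1][CH2:4][C@@:3]1(C)[N+](=O)[O-]`. One molecule, diazopropane, is a chain of three atoms running from C2 through N9 to N1. C2 carries two methyl groups and is double-bonded to N9, which bears a formal positive charge and is double-bonded in turn to the terminal atom N1, which bears a formal negative charge. The other molecule has its double bond between C3 and C4: C3 carries a methyl group and a nitro group, and C4 is an unsubstituted methylene end. In the reaction, C2-C3 forms, joining the carbon with the two methyl groups to the carbon with the nitro group, and N1-C4 forms, joining the terminal nitrogen to the methylene end. C2-N9 drops to a single bond, and C3-C4 drops to a single bond. The new ring is neutral, with the formal charges on N9 and N1 gone, and C3 is a stereocentre as drawn.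

Of this reaction's class 30 reactions are computed by us and summarised on a card (the numbers of one class's reactions, counted together); each is, as drawn, a 1,3-dipolar cycloaddition of a diazo compound to an alkene; they all pair a diazo compound with 1,1-dicyanoethene, N-allylmaleimide, or a monosubstituted or 1,1-disubstituted alkene; for each the path counted is the one that bonds the substituted carbon of the alkene to the carbon end of the dipole. The level is ωB97M-V/def2-TZVP//B3LYP-D3(BJ)/def2-SVP in the gas phase, the energies are electronic, and a barrier counts from the separated molecules. Half of the card's barriers lie under 14.1 kcal/mol, half over it; the middle eight tenths reach from 9.1 kcal/mol to 20.5 kcal/mol. As an estimate for a member left out, the median of the others has a mean absolute error of 3.9 kcal/mol; for 30% of the members it lies within two kcal/mol. Made without this reaction, the estimate is 14.2 kcal/mol. Computed for this reaction itself, the barrier is 6.7 kcal/mol. That lies under the lower end of the span of the card's middle eight tenths. Estimate and calculation lie 7.5 kcal/mol apart, the estimate too high; on the mean the card errs by 3.9 kcal/mol, so this miss is the larger. At the saddle point, for C2-C3 the card's middle eight tenths run from 2.26 Å to 2.42 Å, the card's estimate is 2.32 Å, the calculated length 2.40 Å; for N1-C4 the card's middle eight tenths run from 1.92 Å to 2.17 Å, the card's estimate is 2.10 Å, the calculated length 2.04 Å.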